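`C[Si](C)(C)OC[C@:7]1(F)[N:9]=[N:1]1`

A fluorine and a methylene carbon sit directly on the reacting carbon C7, and that methylene carbon carries the oxygen of a trimethylsilyl ether: `C[Si](C)(C)OC[C@:7]1(F)[N:9]=[N:1]1>>C[Si](C)(C)OC[C:7]F.[N:9]#[N:1]`. As drawn, from left to right, this step is a loss of dinitrogen from a diazirine to a carbene. The reactant `C[Si](C)(C)OC[C:7]1(F)[N:9]=[N:1]1` is built around a three-membered ring of C7, N9 and N1, with N9 and N1 joined by a double bond. C7 has four neighbours in this ring compound: N9, N1, the fluorine and the methylene carbon. Neither nitrogen carries any other group. The ether oxygen links the methylene carbon to a silicon atom with three methyl groups. C7-N9 and C7-N1 both break in the same step as drawn. The product `[N:9]#[N:1]` is dinitrogen, with N9 and N1 drawn joined by a triple bond. C7 in the other product, `C[Si](C)(C)OC[C]F`, has two neighbours, the fluorine and the methylene carbon. All barriers rest on electronic energies from B3LYP-D3(BJ)/def2-SVP; as its zero a barrier has the reactant at its lowest located minimum; nothing was optimised in a solvent model: the gas-phase geometries are kept, and the energy in such a model is computed on them as they are. This step's barrier stands at 34.4 kcal/mol in a conductor-like polarizable continuum model of acetonitrile and at 34.9 kcal/mol in the SMD (solvation model based on density) continuum model of acetonitrile, a shift of +0.5 kcal/mol with the change of model. With 105 steps of this class counted, eight of ten shifts lie from +0.1 kcal/mol to +1.0 kcal/mol, around a median of +0.6 kcal/mol; this step is one of the counted; it lies within that span. Should a further step of the class come up, add 0.6 kcal/mol to its barrier in the conductor-like model of acetonitrile to estimate the one in the SMD model of acetonitrile, the margin being 0.5 kcal/mol (so far does the span reach from its median); what the margin covers is the shift's spread among the counted steps, not a model's error; the margin of this class is larger than half of its median shift (0.5 kcal/mol against 0.6 kcal/mol): in eight of ten counted steps the barrier shifts the same way, by +0.1 kcal/mol at one end and +1.0 kcal/mol at the other. This step's barrier by the rule is 34.4 kcal/mol plus 0.6 kcal/mol, which is 35.0 kcal/mol; the calculation in the SMD model of acetonitrile gives 34.9 kcal/mol, and that leaves 0.1 kcal/mol, inside the margin; with nothing added the gap would be 0.5 kcal/mol.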